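`Cl[C:7]1=[CH:6][CH:2]=[CH:4]C1.O=C1C=C(F)C(=O)[CH:3]=[CH:8]1`

Six carbons make up the ring in which everything happens at the saddle point: C7, C6, C2 and C4 from the chlorinated cyclopentadiene `ClC1=CC=CC1`, and C3 and C8 from the fluorinated quinone `O=C1C=CC(=O)C(F)=C1`. With its labels the whole step is `Cl[C:7]1=[CH:6][CH:2]=[CH:4]C1.O=C1C=C(F)C(=O)[CH:3]=[CH:8]1>>O=C1C=C(F)C(=O)[C@H:3]2[C@@H:4]3C[C@@:7](Cl)([CH:6]=[CH:2]3)[C@@H:8]12`. C7 carries the chlorine. C3 and C8 are the two carbons of the quinone's double bond that has hydrogens only; the fluorine stands on the other double bond of that molecule, which takes no part.

The drawn structures tell what must happen. C7-C8 forms and C4-C3 forms. C7-C6 drops to a single bond, and C2-C4 drops to a single bond. C6-C2 rises to a double bond. C8-C3 drops to a single bond. The product `O=C1C(F)=CC(=O)[C@H]2[C@@H]1[C@H]1C=C[C@]2(Cl)C1` is a bridged bicycle fused to what remains of the quinone, and the approach in the calculation is endo.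

Someone planning a synthesis reads a barrier in a paper as one number, yet it always belongs to some level of theory. The saddle point and the minima on both sides of it were optimised once, and the other levels are single points on those structures. How much does the barrier of this step depend on the level that is named beside it? And what does each level say about the energy of the product? Before any energy, the convention: the level is B3LYP-D3(BJ)/def2-SVP in the gas phase and the energies are given in electronic energy, unless something else is named; a barrier is counted from the separated molecules.

The shifts come before the barriers themselves. For the Minnesota level, in electronic energy in the gas phase, the change from B3LYP-D3(BJ)/def2-SVP to M06-2X/6-31G(d)//B3LYP-D3(BJ)/def2-SVP raises the barrier, counted from the separated molecules, by 2.2 kcal/mol. With the range-separated level on the geometry's own basis set, in electronic energy in the gas phase, the change from B3LYP-D3(BJ)/def2-SVP to ωB97X-D/def2-SVP//B3LYP-D3(BJ)/def2-SVP raises the barrier, counted from the separated molecules, by 3.9 kcal/mol. On the triple-zeta basis, in electronic energy in the gas phase, the change from B3LYP-D3(BJ)/def2-SVP to ωB97X-D/def2-TZVP//B3LYP-D3(BJ)/def2-SVP raises the barrier, counted from the separated molecules, by 8.5 kcal/mol.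

Now the barriers, in the same order of levels: the barrier in electronic energy above the separated molecules in the gas phase, always with the saddle point and the minima on both sides as optimised at B3LYP-D3(BJ)/def2-SVP, comes to 3.2 kcal/mol at B3LYP-D3(BJ)/def2-SVP, 5.4 kcal/mol at M06-2X/6-31G(d), 7.2 kcal/mol at ωB97X-D/def2-SVP and 11.7 kcal/mol at ωB97X-D/def2-TZVP.

The reaction energies take the same order. The geometry's own level gives a reaction energy of -24.9 kcal/mol in electronic energy between the separate, relaxed molecules of the two sides at B3LYP-D3(BJ)/def2-SVP in the gas phase. Next comes a reaction energy of -30.5 kcal/mol in electronic energy between the separate, relaxed molecules of the two sides at M06-2X/6-31G(d)//B3LYP-D3(BJ)/def2-SVP in the gas phase. The third entry is a reaction energy of -32.2 kcal/mol in electronic energy between the separate, relaxed molecules of the two sides at ωB97X-D/def2-SVP//B3LYP-D3(BJ)/def2-SVP in the gas phase. The series closes with a reaction energy of -25.2 kcal/mol in electronic energy between the separate, relaxed molecules of the two sides at ωB97X-D/def2-TZVP//B3LYP-D3(BJ)/def2-SVP in the gas phase.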